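`CC(=O)[CH:5]=[N+:6]=[N-:2].CCO[C:7](C)=[CH2:9]`

The ring in which the bonds change has five atoms: C5, N6 and N2 from one molecule, C7 and C9 from the other. At the transition state the carbonyl of the acetyl group is s-cis to the reacting C5-N6 double bond.

The three-atom stretch comes from the ketone `CC(=O)[CH:5]=[N+:6]=[N-:2]`. Its chain runs from C5, a carbon that carries one hydrogen and an acetyl group, through N6, which has the formal plus charge, to N2, the end nitrogen, which has the formal minus charge. As drawn, the three atoms are linked by two double bonds. The acetyl group is attached to C5 through its carbonyl carbon and stays outside the ring.

The two-atom stretch comes from the enol ether `CCO[C:7](C)=[CH2:9]`. C7 carries two groups, an ethoxy group attached through its oxygen and a methyl group. C9 is a methylene end with two hydrogens.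

Two bonds form in this step. C5-C9 forms, joining the carbon with the acetyl group to the methylene end, and N2-C7 forms, joining the end nitrogen to the carbon with the ethoxy and methyl groups. In the same step, C5-N6 drops to a single bond and C9-C7 drops to a single bond. N6-N2 is drawn as a double bond on both sides of the arrow.

The product is `CCO[C@@:7]1(C)[N:2]=[N:6][C@H:5](C(C)=O)[CH2:9]1`, a five-membered ring with two neighbouring nitrogens and no formal charges. Going round it from N2, the next atom is C7, which keeps both its ethoxy group and its methyl group. Then comes C9, still a methylene carrying two hydrogens. Then comes C5, with its hydrogen and its acetyl group, and N6 closes the circuit back to N2. C5 and C7 are both drawn as stereocentres.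

A card of this reaction's class is counted over 55 reactions that we have computed ourselves, each with a path that joins its two ends; each is, as drawn, a 1,3-dipolar cycloaddition of a diazo compound to an alkene; all of them are computed here along the path that bonds the substituted carbon of the alkene to the nitrogen end of the dipole, pair a diazo compound with a 1,1-disubstituted alkene, and vary in the group on the diazo carbon and in the second group on the carbon that bears a methyl group. Energies are electronic energies at ωB97M-V/def2-TZVP//B3LYP-D3(BJ)/def2-SVP in the gas phase; a barrier counts from the separated molecules. Eight of ten barriers of the card lie between 11.4 kcal/mol and 22.4 kcal/mol; the median is 16.9 kcal/mol. The card's test on itself: each member is left out in turn and given the median of the others; the mean absolute error is 3.8 kcal/mol, and 31% of the estimates lie within two kcal/mol. Left out in its turn, this reaction is given 16.7 kcal/mol. Calculated, the barrier is 27.1 kcal/mol. Against the card's middle eight tenths this barrier lies over the span's upper end. The estimate came out 10.4 kcal/mol too low, a miss larger than the card's mean error of 3.8 kcal/mol. At the saddle point, for C5-C9 eight of ten of the card's reactions have 2.11 Å to 2.24 Å, the card estimates 2.19 Å, and the calculation gives 2.20 Å; for N2-C7 eight of ten of the card's reactions have 2.21 Å to 2.47 Å, the card estimates 2.33 Å, and the calculation gives 2.22 Å. By how far its bonds have changed, this is an early transition state.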